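Let us read the two partners as they are drawn, and take the atoms one by one. In `C[C:5]1=[CH:3][CH2:10][CH2:11][CH:7]=[C:6]1F` you find a ring of six carbons. A methyl group sits on C5 and a fluorine on C6, and these two carbons are neighbours. C5 is double-bonded to C3, and C6 is double-bonded to C7. Walk on around the ring from C3 and you reach C10, then C11, then C7. C10 and C11 are the two ring carbons that carry two hydrogens each, and we will write H10 for one hydrogen on C10 and H11 for one on C11. The methyl group and the fluorine are attached elsewhere: C3 stands next to C10, C7 stands next to C11, and each of those two carries one hydrogen. In `C[C:1]#[C:4]C` you have a short chain with a triple bond between C1 and C4 and one methyl group on each of them.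

Now put both sides on the board: `C[C:5]1=[CH:3][CH2:10][CH2:11][CH:7]=[C:6]1F.C[C:1]#[C:4]C>>C[c:5]1[cH:3][cH:10][cH:11][cH:7][c:6]1F.C/[CH:1]=[CH:4]\C`.

The step drawn here, read from left to right, is a transfer of two hydrogens from a cyclohexadiene to an alkyne, drawn as one step.

Compare the labels on the two sides. H10 goes from C10 to C1, and H11 goes from C11 to C4. That makes two bonds that form, H10-C1 and H11-C4, and two that break, H10-C10 and C11-H11. On the right-hand side C1 and C4 are joined by a double bond, each with its methyl group and its new hydrogen. The ring has lost H10 and H11 and is drawn as a benzene ring that keeps its methyl group and its fluorine.

Two conventions before any number. Here the level is B3LYP-D3(BJ)/def2-SVP in the gas phase, energies are told in electronic energy and a barrier is measured from the complex of the two partners, save where something else is named. The bond orders are of Wiberg's kind, in the IAO basis.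

Fix your eye on H10 and H11, and on the four carbons C10, C11, C1 and C4. 23% into the stretch of the path in which the bonds change, the electronic energy at B3LYP-D3(BJ)/def2-SVP in the gas phase stands at 26.2 kcal/mol above the complex of the two partners; H10-C1 is 1.75 Å long (bond order 0.11), H11-C4 is 1.75 Å long (0.10), H10-C10 is 1.12 Å long (0.82), C11-H11 is 1.12 Å long (0.82).

Where does the transition state lie? 41% of the stretch of the path in which the bonds change lies before the transition state. The climb to it comes out as a barrier of 32.7 kcal/mol in electronic energy above the complex of the two partners at B3LYP-D3(BJ)/def2-SVP in the gas phase. Beside that stands a barrier of 41.9 kcal/mol in electronic energy above the complex of the two partners at ωB97M-V/def2-TZVP//B3LYP-D3(BJ)/def2-SVP in the gas phase.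

How far have the four bonds come at that point? The four forming and breaking bonds have made 36% of their change in bond order at the transition state, on average: by that measure (under 40% early, over 60% late) it is early; where it lies on the way, in per cent of the stretch, is another measure.

Does H10-C1 keep pace with H11-C4, and H10-C10 with C11-H11? Along the path H10-C1 and H11-C4 change together, and along the path H10-C10 and C11-H11 change together.

And at the transition state itself, how do the four compare? H10-C1, H11-C4, H10-C10 and C11-H11 are about equally far along at the transition state. Along the path the bonds change in one stage.

Now look again at H10 and H11, this time from C1 and C4. 99% into the stretch of the path in which the bonds change, the electronic energy at B3LYP-D3(BJ)/def2-SVP in the gas phase stands at 17.9 kcal/mol below the complex of the two partners; H10-C1 is 1.09 Å long (bond order 0.89), H11-C4 is 1.09 Å long (0.89), H10-C10 is 1.92 Å long (0.04), C11-H11 is 1.91 Å long (0.04). From the point at 99% of that stretch the energy has 28.7 kcal/mol yet to fall to the minimum at the product end of the path. The step as a whole comes with a reaction energy of -46.6 kcal/mol in electronic energy between the minima at the two ends of the path at B3LYP-D3(BJ)/def2-SVP in the gas phase.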